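The forecaster saw no number from the calculation; it saw the structures, the bonds that change, the level and the medium. The step it faced is `O=c1o[cH:7][cH:2][cH:9][c:3]1C(F)(F)F.FC(F)(F)[C:5]#[CH:8]>>O=C1O[C@@H:7]2[CH:2]=[CH:9][C@@:3]1(C(F)(F)F)[C:5](C(F)(F)F)=[CH:8]2`. As drawn, from left to right, this step is a Diels-Alder reaction of a 2-pyrone with an alkyne. Partner A is `O=c1o[cH:7][cH:2][cH:9][c:3]1C(F)(F)F`, which bears C2, C3, C7 and C9, and partner B is `[CH:8]#[C:5]C(F)(F)F`, which bears C5 and C8. Partner A is a six-membered ring with the lactone group built into it, and partner B is a terminal alkyne. On the drawing, C3 and C5 each carry a trifluoromethyl group, C7 is bonded to the ring oxygen, and C8 carries a hydrogen. Two bonds form, C3-C5 and C7-C8, and the lactone bridge stays in the product.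

The forecaster mistakenly reasoned that the ring oxygen would push electron density onto C7, though that oxygen's π donation in fact enriches C2 and C3. It reasoned that the trifluoromethyl group on C5 would leave C8 as the electrophilic site, so, on its mistaken premise about the oxygen, C7 with C8 should be the natural pairing. It thought the two trifluoromethyl groups on C3 and C5 would repel each other and hold those carbons apart. The forecaster expected C3-C5 to stay clearly longer than C7-C8 at the transition state. The forecaster judged that the pyrone would sacrifice the stabilisation of its lactone ring on the way up. It expected the alkyne to be a sluggish partner, and it expected a partial electronic match between two electron-poor components. It thought the repulsion at the forming C3-C5 bond and the new quaternary centre at C3 would add to the cost. The forecaster inferred a barrier figure from these costs. The forecaster judged that uneven bond formation in an exothermic reaction would place the transition state at a central position.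

Now to the calculation. The path runs in one stage, and the saddle point has a single imaginary frequency of 466i cm-1. The two forming bonds come next. The optimised structure has C7-C8 at 2.11 Å at the transition state. The forecast of 2.12 Å for C7-C8 is 0.01 Å longer than the calculated value and counts as a hit. Across the ring, the other new bond stands at C3-C5 at 2.42 Å. The forecast of 2.45 Å for C3-C5 is 0.03 Å longer than the calculated value and counts as a hit. For scale, the finished bonds stand at C7-C8 at 1.52 Å at the product end of the path and C3-C5 at 1.54 Å.

Now the energy of the step. Energies are given in electronic energy at ωB97M-V/def2-TZVP//B3LYP-D3(BJ)/def2-SVP in the gas phase, unless something else is named, and a barrier is counted from the separated molecules. From one side of the arrow to the other comes a -40.9 kcal/mol reaction energy in electronic energy between the separate, relaxed molecules of the two sides at ωB97M-V/def2-TZVP//B3LYP-D3(BJ)/def2-SVP in the gas phase. The saddle-point shape costs an electronic distortion energy of partner A of 18.7 kcal/mol at B3LYP-D3(BJ)/def2-SVP in the gas phase. Next to it stands an electronic distortion energy of partner B of 16.4 kcal/mol at B3LYP-D3(BJ)/def2-SVP in the gas phase. Against these stands an electronic interaction energy of -15.8 kcal/mol between the two distorted partners at the transition state at B3LYP-D3(BJ)/def2-SVP in the gas phase. The climb comes out as a barrier of 19.2 kcal/mol in electronic energy above the separated molecules at B3LYP-D3(BJ)/def2-SVP in the gas phase. The second figure for the climb is a barrier of 24.4 kcal/mol in electronic energy above the separated molecules at ωB97M-V/def2-TZVP//B3LYP-D3(BJ)/def2-SVP in the gas phase. The blind forecast of 30.0 kcal/mol for the barrier in electronic energy above the separated molecules at ωB97M-V/def2-TZVP//B3LYP-D3(BJ)/def2-SVP in the gas phase lies 5.6 kcal/mol over the calculated value.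

On the frontier orbitals, the gap from the HOMO of partner B to the LUMO of partner A at B3LYP-D3(BJ)/def2-SVP, 6.4 eV, is smaller than the gap from the HOMO of partner A to the LUMO of partner B at B3LYP-D3(BJ)/def2-SVP, 6.9 eV. The remaining question concerns the bonds themselves. The bond orders are of Wiberg's kind, in the IAO basis and the charges are IAO charges, at B3LYP-D3(BJ)/def2-SVP. Partner A has given up 0.06 e of charge at the transition state, and partner B has taken up 0.06 e of charge at the transition state. The saddle point has C7-C8 with a bond order of 0.38 at the transition state and C3-C5 with a bond order of 0.27. C7-C8 has made 38% of its change in bond order, and C3-C5 has made 28% of its change in bond order. The two forming bonds have made 33% of their change in bond order on average, and the structure has a synchronicity of 0.84 at the transition state. The blind forecast that the transition state would be central does not hold: the transition state is early.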